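`Fc1c(F)c(F)c(C[S:4][O:1][CH2:5][C:3]#[CH:8])c(F)c1F`

Reading the left-hand structure as drawn, S4 carries a pentafluorobenzyl group through its methylene carbon and has a single bond to O1. O1 sits on the methylene carbon C5, and C5 is joined to C3. C3 has a triple bond to the terminal carbon C8, which carries one hydrogen. The step on paper is `Fc1c(F)c(F)c(C[S:4][O:1][CH2:5][C:3]#[CH:8])c(F)c1F>>Fc1c(F)c(F)c(C[S@@:4]([CH:8]=[C:3]=[CH2:5])=[O:1])c(F)c1F`. The step drawn here, read from left to right, is a [2,3]-sigmatropic rearrangement of a propargylic sulfenate to an allenyl sulfoxide. As drawn, C8-S4 forms and C5-O1 breaks. O1-S4 rises to a double bond, C3-C5 rises to a double bond, and the triple bond C8-C3 becomes a double bond. The pentafluorobenzyl group stays on S4 throughout.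

From these structures one would expect O1, C5, C3, C8 and S4 to form a closed loop, with the electrons moving around it in one motion. No charged intermediate should be needed, and the path should run in one stage through a single transition state. The forecaster reasoned that the step would be strongly downhill, because a weak carbon-oxygen bond would give way to a much stronger sulfur-oxygen bond. A step like that should have an early transition state that resembles the reactant. The forecaster thought the pentafluorobenzyl group should pull electron density from sulfur and raise the barrier a little. It expected the bond breaking and the bond forming to progress in step.

Now the calculation. What follows is electronic energy at B3LYP-D3(BJ)/def2-SVP in the gas phase wherever nothing else is named, with each barrier counted from the minimum at the reactant end of the path. Charges are IAO charges and bond orders are Wiberg bond orders in the IAO basis.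

How many stages does the path have? The blind forecast that the path would run in one stage holds: the path runs in one stage.

The bonds to watch are C8-S4 and C5-O1, and at 1% of the stretch of the path in which the bonds change the electronic energy at B3LYP-D3(BJ)/def2-SVP in the gas phase is 10.0 kcal/mol above the minimum at the reactant end of the path, with C8-S4 at 2.93 Å (bond order 0.04), C5-O1 at 1.48 Å (0.88).

The climb comes out as a barrier in electronic energy above the minimum at the reactant end of the path at B3LYP-D3(BJ)/def2-SVP in the gas phase that comes to 21.0 kcal/mol. Beside it stands a barrier in electronic energy above the minimum at the reactant end of the path at ωB97M-V/def2-TZVP//B3LYP-D3(BJ)/def2-SVP in the gas phase that comes to 23.6 kcal/mol. Turning to the height of the climb, the blind forecast of 19.0 kcal/mol for the barrier in electronic energy above the minimum at the reactant end of the path at B3LYP-D3(BJ)/def2-SVP in the gas phase was 2.0 kcal/mol too low, which counts as a hit.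

Where does the transition state lie? The transition state lies at 43% of the stretch of the path in which the bonds change. The blind forecast that the transition state would be early does not hold: judged by how far the bond changes have come, the transition state is central.

How do C8-S4 and C5-O1 run along the path? C8-S4 reaches half of its change at 48% of the stretch of the path in which the bonds change, and C5-O1 reaches half of its change at 43% of that stretch. The blind forecast that the two bonds would change together along the path is left without a verdict here.

On the other side of the barrier, C8-S4 and C5-O1 are the bonds to read again, and at 98% of the stretch of the path in which the bonds change the electronic energy at B3LYP-D3(BJ)/def2-SVP in the gas phase is 7.6 kcal/mol above the minimum at the reactant end of the path, with C8-S4 at 1.88 Å (bond order 0.78), C5-O1 at 2.75 Å (0.05). At 98% of that stretch the path is not yet at its end: the energy there lies 5.2 kcal/mol above the minimum at the product end of the path. The calculation gives a reaction energy of 2.4 kcal/mol in electronic energy between the minima at the two ends of the path at B3LYP-D3(BJ)/def2-SVP in the gas phase. Oxidised sulfur needs a larger basis than def2-SVP. On the same geometries the more reliable ωB97M-V/def2-TZVP gives this step a reaction energy of -4.3 kcal/mol. In electronic energy the step is therefore downhill, not uphill.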